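`CO/[CH:8]=[CH:2]/[CH:5]=[CH:7]/C.N#C[C:3]#[CH:4]`

Six atoms make up the ring in which the bonds change: C8, C2, C5 and C7 of the diene `C/[CH:7]=[CH:5]/[CH:2]=[CH:8]/OC`, and C3 and C4 of `[CH:4]#[C:3]C#N`. C8 and C7 are the ends of the diene; C8 carries a methoxy group and C7 a methyl group. In the partner, C3 bears the cyano group and C4 bears a hydrogen. Each end of the diene has to bond to one carbon of the triple bond, and two pairings are open.

Path 2 is `CO/[CH:8]=[CH:2]/[CH:5]=[CH:7]/C.N#C[C:3]#[CH:4]>>CO[C@@H:8]1[CH:2]=[CH:5][C@H:7](C)[C:3](C#N)=[CH:4]1`: C7-C3 forms and C8-C4 forms. Its product `CO[C@@H]1C=C[C@H](C)C(C#N)=C1` has the cyano-bearing carbon joined to the methyl-bearing one. Path 1 is `CO/[CH:8]=[CH:2]/[CH:5]=[CH:7]/C.N#C[C:3]#[CH:4]>>CO[C@@H:8]1[CH:2]=[CH:5][C@H:7](C)[CH:4]=[C:3]1C#N`: C7-C4 forms and C8-C3 forms. Its product `CO[C@@H:8]1[CH:2]=[CH:5][C@H:7](C)[CH:4]=[C:3]1C#N` has the cyano-bearing carbon joined to the methoxy-bearing one. The remaining changes are shared: C5-C2 rises to a double bond, C7-C5 drops to a single bond, C2-C8 drops to a single bond, and the triple bond C3-C4 ends as a double bond. Both products are six-membered rings with two double bonds, and they differ in where the cyano group stands.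

Three questions are open. How far has each new bond come at each transition state? How high is each barrier? How do the charges on the ring carbons compare?

The charges are IAO charges and the bond orders are of Wiberg's kind, in the IAO basis, at B3LYP-D3(BJ)/def2-SVP. Path 2 brings C7 to C3 and C8 to C4. C7-C3 has made 22% of its change in bond order at the transition state of path 2, and C8-C4 has made 39% of its change in bond order. At the transition state of path 2, C7-C3 is less advanced than C8-C4. Path 1 exchanges the partners at the triple bond, bringing C7 to C4 and C8 to C3. C7-C4 has made 41% of its change in bond order at the transition state of path 1, and C8-C3 has made 14% of its change in bond order. C7-C4 is further along than C8-C3 at the transition state of path 1.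

The next question is the height of each barrier. Unless something else is named, an energy here is an electronic energy at ωB97M-V/def2-TZVP on geometries from B3LYP-D3(BJ)/def2-SVP in the gas phase, and a barrier is counted from the separated molecules. In the calculation, going from path 2 to path 1 lowers the barrier in electronic energy above the separated molecules at ωB97M-V/def2-TZVP//B3LYP-D3(BJ)/def2-SVP in the gas phase by 1.8 kcal/mol, from 18.5 kcal/mol to 16.7 kcal/mol. Path 1 is favoured over path 2, of the paths computed.

Now the two transition states side by side. The transition state is early in both paths. The methyl-bearing carbon C7 takes a new bond on both paths, and its charge can be read at each saddle point. The charge on C7 at the transition state of path 1, -0.11 e, is more negative than that at the transition state of path 2, -0.08 e. The other end of the diene appears as C8 with a charge of 0.10 e at the transition state of path 2 and as C8 with a charge of 0.12 e at the transition state of path 1. The carbons of the former triple bond change partners between the two paths. Path 2 shows C3 with a charge of -0.10 e at the transition state of path 2 and C4 with a charge of -0.16 e. Path 1 shows C4 with a charge of -0.14 e at the transition state of path 1 and C3 with a charge of -0.13 e.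

What of the two products? The reaction energy in electronic energy between the separate, relaxed molecules of the two sides at ωB97M-V/def2-TZVP//B3LYP-D3(BJ)/def2-SVP in the gas phase on path 2, -61.6 kcal/mol, and that on path 1, -61.5 kcal/mol, are about the same. How do the two barriers stand when the energies are taken at the level of the geometries? The barrier in electronic energy above the separated molecules at B3LYP-D3(BJ)/def2-SVP in the gas phase on path 1, 9.3 kcal/mol, is lower than that on path 2, 11.8 kcal/mol.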